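`O=[S@@:2]1[CH2:7][CH:9]=[CH:8][CH2:1][O:3]1>>O=[S:2]=[O:3].[CH2:7]=[CH:9][CH:8]=[CH2:1]`

`C[Si](C)(C)C[C:9]1=[CH:8][CH2:1][O:3][S@:2](=O)[CH2:7]1>>C[Si](C)(C)C[C:9]([CH:8]=[CH2:1])=[CH2:7].O=[S:2]=[O:3]`

Each of the two reactions drawn here, read from left to right, is a retro-hetero-Diels-Alder loss of sulfur dioxide from a sultine to a diene.

What stays the same in the hydrogen member and the (trimethylsilyl)methyl member is the ring: six atoms, running S2, C7, C9, C8, C1, O3 and back to S2. Sulfur carries a further oxygen outside the ring, and C9 and C8 share the ring's one carbon-carbon double bond. In both reactions two ring bonds break, C7-S2 and C1-O3, and no new link appears between atoms that were apart. The bonds that remain change as drawn: C7-C9 rises to a double bond, C8-C1 rises to a double bond, O3-S2 rises to a double bond, and C9-C8 drops to a single bond. The one change between the members is the group on C9. In the hydrogen member, C9 carries a hydrogen; in the (trimethylsilyl)methyl member, it carries a methylene bearing a silicon with three methyl groups. C9 is a ring carbon that keeps its bonds to C7 and C8, and it stands next to C7, the carbon that loses sulfur. Both reactions give sulfur dioxide and a diene built on C7, C9, C8 and C1: butadiene from the hydrogen member, and from the (trimethylsilyl)methyl member a diene with the group still on C9.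

A gap is called only where it is larger than 1.0 kcal/mol; the numbers compared are electronic energies at B3LYP-D3(BJ)/def2-SVP; either member's barrier starts from the reactant at its lowest located minimum; both media are asked on one set of geometries, optimised in the gas phase. Each member's transition state is the exo one; the endo paths are not compared here.

The hydrogen member comes to a barrier of 21.2 kcal/mol in the gas phase, the (trimethylsilyl)methyl member to one of 20.0 kcal/mol; between the two lies a gap of 1.2 kcal/mol, the (trimethylsilyl)methyl member being the lower.

In a conductor-like polarizable continuum model of toluene, the hydrogen member has a barrier of 21.5 kcal/mol and the (trimethylsilyl)methyl member one of 19.1 kcal/mol; the (trimethylsilyl)methyl member's is the lower by 2.4 kcal/mol.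

The hydrogen member's barrier moves by +0.3 kcal/mol from the gas phase to the conductor-like model of toluene, the (trimethylsilyl)methyl member's by -0.9 kcal/mol; with its sign, as the (trimethylsilyl)methyl member's barrier less the hydrogen member's, the gap reads -1.2 kcal/mol and then -2.4 kcal/mol: a move of 1.2 kcal/mol.

Across 240 counted pairs of 221 reactions in this class, the median size of a barrier's move is 0.3 kcal/mol, that of a gap's move 0.2 kcal/mol; 0.4 kcal/mol or less holds for eight of ten gaps; counted over the 117 pairs whose gap is called in the gas phase: the same order in the conductor-like model of toluene in 112, the other order in none, too close to call in 5; the count holds this pair too.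

As for a further pair of this class, take the gap in the gas phase as the estimate of the gap in the conductor-like model of toluene, usually to within 0.4 kcal/mol; against a gap's 0.2 kcal/mol, a barrier's own median move is 0.3 kcal/mol: more, but not twice as much; the 0.4 kcal/mol comes from the spread of the gaps' moves and holds nothing of the error of the continuum model.

Worked on this pair: a move of 1.2 kcal/mol, beyond the 0.4 kcal/mol that eight of ten keep; the pair's order holds: the (trimethylsilyl)methyl member has the lower barrier in the gas phase and in the conductor-like model of toluene.

How often such an estimate holds was counted on some computed cases of the class; for further cases it may hold less often.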